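In `COC/[N:9]=[CH:6]/[O:4][c:5]1ccccc1`, a phenyl ring is attached through its carbon C5 to the oxygen O4, and O4 is joined by a single bond to C6. The carbon C6 carries one hydrogen and is double-bonded to the nitrogen N9. A methoxymethyl group stands on N9: its methylene carbon is bonded to N9, and its oxygen leads on to a terminal methyl group. The phenyl ring has no substituent besides O4, and the two ring carbons next to C5 each carry a hydrogen. O4 and N9, the two atoms between which the ring moves, are both bonded to C6. The phenyl ring travels from oxygen to nitrogen: C5-O4 breaks and C5-N9 forms. At C6, O4-C6 rises to a double bond and C6-N9 drops to a single bond. The product `COC[N:9]([CH:6]=[O:4])[c:5]1ccccc1` is a formamide: N9 now bears three carbon groups, and O4, now the carbonyl oxygen on C6, bears no ring. We have computed 54 reactions of this reaction's class ourselves and counted them into a card (a summary in numbers, counted over reactions of one class); as drawn, each of them is a Chapman rearrangement; all of them start from an imidate with an aromatic ring on its oxygen and a carbon group on its nitrogen. A barrier counts from the minimum at the reactant end of the path; all energies are electronic, at ωB97M-V/def2-TZVP//B3LYP-D3(BJ)/def2-SVP in the gas phase. The card's barriers: median 44.4 kcal/mol; eight in ten from 39.5 kcal/mol to 46.8 kcal/mol. Estimating each member by the median of all the others gives a mean absolute error of 2.8 kcal/mol, and 39% of the members come out within two kcal/mol. Left out in its turn, this reaction is given 44.3 kcal/mol. Calculated, this reaction's barrier is 45.4 kcal/mol. This reaction's barrier falls inside the span of eight of ten of the card's barriers. By 1.1 kcal/mol the estimate is too low: a miss smaller than the card's mean error, 2.8 kcal/mol. At the saddle point, C5-N9: between 1.80 Å and 1.93 Å in eight of ten of the card's reactions, 1.89 Å by the card's estimate, 1.92 Å in the calculation; C5-O4: between 1.68 Å and 1.82 Å in eight of ten of the card's reactions, 1.77 Å by the card's estimate, 1.80 Å in the calculation.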